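Which bonds change, between which labelled atoms, in the step `c1ccc(C/[CH:5]=[CH:4]/[CH2:9][B:3]2OCCO2)cc1>>c1ccc(C[C@@H:5]([CH:4]=[CH2:9])[B:3]2OCCO2)cc1`, and how high is its barrier? B3-C5 has to be made and B3-C9 has to be broken. The step drawn here, read from left to right, is a 1,3-borotropic shift of an allylboron compound.

The reactant is an open carbon chain with a boron ring at one end and a phenyl ring at the other. Its boron atom, B3, lies in a five-membered ring: B3 is bonded to two oxygen atoms, and these are linked through two methylene carbons. The third bond at B3 goes to C9, a methylene carbon. C9 is bonded to C4, and C4 is joined to C5 by a double bond, drawn trans, with C9 at one end and a benzyl group at the other. C4 and C5 each bear one hydrogen. The benzyl group on C5 is a methylene carbon attached to an unsubstituted phenyl ring. Neither this group nor the boron ring has a bond on the list of changes.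

Beside the two bonds at boron, C4-C5 drops to a single bond and C9-C4 rises to a double bond. The three carbons stay joined in the same sequence, and the two molecules are isomers. New in the product is the bond from B3 to C5, which now bears boron, one hydrogen, the benzyl group and C4. With four different substituents, C5 is drawn as a stereocentre. C9 is a terminal methylene, the end of a vinyl group on C5.

Electronic energies in the gas phase, barriers from the reactant at its lowest located minimum; both levels on geometries from B3LYP-D3(BJ)/def2-SVP. -1.6 kcal/mol: by so much this step's barrier moves from B3LYP-D3(BJ)/def2-SVP, 40.5 kcal/mol, to ωB97M-V/def2-TZVP, 38.9 kcal/mol. Its class, 47 steps computed alike, has a median of -1.5 kcal/mol for that change, with eight of ten from -2.9 kcal/mol to -0.9 kcal/mol: this step lies inside that span. Add the class's median to a barrier at B3LYP-D3(BJ)/def2-SVP: in eight of ten or more of these steps the sum lay within 1.4 kcal/mol of the barrier at ωB97M-V/def2-TZVP; on a next step of the class allow for as much. Held against this step: the sum, 39.0 kcal/mol, lies 0.1 kcal/mol from the barrier at ωB97M-V/def2-TZVP, 38.9 kcal/mol: inside the allowance.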